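How does a methyl group get from a ring nitrogen to the carbon next door, and what does that cost?

I read the reactant, `Oc1[nH]c[c-:7][n+:6]1[CH3:9]`. It is a five-membered ring. N6 carries a formal positive charge and holds the methyl carbon C9. Its ring neighbour C7 carries a formal negative charge and has no substituent. On the other side of N6 sits the ring carbon with the hydroxyl group, and beyond that carbon the ring nitrogen with its hydrogen.

Now the product, `Oc1[nH]c[c:7]([CH3:9])[n:6]1`. The methyl group stands on C7. N6 is bare and neutral as drawn. The formal charges are gone.

So I count two changes. C9-N6 breaks. C9-C7 forms. N6 and C7 are bonded to each other in both drawings, so C9, N6 and C7 make a ring of three atoms at the transition state. The methyl carbon has to hold on to both ring atoms there. How long is each contact?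

The calculation gives lengths of 1.82 Å for C9-N6 and 2.02 Å for C9-C7 at the transition state. For scale I set the end values beside them: C9-N6 at 1.45 Å in the reactant as the data set optimised it, and C9-C7 at 1.49 Å in the product as the data set optimised it.

Lengths are one measure. I want bond orders too, and I fix their meaning: bond orders are Wiberg bond orders in the IAO basis and charges are IAO charges, at B3LYP-D3(BJ)/def2-SVP on the data set's geometries. At the saddle point the calculation gives a bond order of 0.53 for C9-N6 at the transition state and a bond order of 0.41 for C9-C7. As shares of the whole change: C9-N6 has made 47% of its change in bond order, and C9-C7 has made 38% of its change in bond order. Averaged, the two forming and breaking bonds have made 43% of their change in bond order on average. Which side does this picture look like? By this measure the saddle point is central.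

Next question: where does the charge sit? The drawing puts a minus on C7 and a plus on N6. The calculation gives C7 with a charge of -0.37 e in the reactant as the data set optimised it and N6 with a charge of -0.08 e. At the saddle point it gives C7 with a charge of -0.25 e at the transition state and N6 with a charge of -0.30 e. And the methyl carbon between them? It shows C9 with a charge of -0.24 e.

Is this a true saddle point? The calculation finds a single imaginary frequency of 716i cm-1.

Now the energies, and I state the convention: the level is B97-D3/def2-mSVP in the gas phase and the energies are given in enthalpy, unless something else is named; a barrier is counted from the reactant as the data set optimised it. Bond orders, charges and any energy named at B3LYP-D3(BJ)/def2-SVP are ours, on the geometries of the data set of Grambow, Pattanaik and Green; the energies at B97-D3/def2-mSVP are that set's own; it checked that the motion of the imaginary mode fits the bonds that change, and it reports no path followed down from the saddle point. The data set lists this step in the opposite direction: the side told here as the reactant is the one that it lists as the product, and the barrier told here is counted from the data set's own energies of the saddle point and of that side.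

How high is the climb? The calculation gives a barrier in enthalpy at B97-D3/def2-mSVP in the gas phase (above the reactant as the data set optimised it) that comes to 50.4 kcal/mol. How do the two sides compare? It gives a -57.0 kcal/mol reaction energy in enthalpy at B97-D3/def2-mSVP in the gas phase (between the two sides as the data set optimised them). And the way back, methyl from C7 to N6? For that the calculation gives a reverse barrier in enthalpy at B97-D3/def2-mSVP in the gas phase (above the product as the data set optimised it) that comes to 107.3 kcal/mol.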